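Which groups sit on or next to the reacting atoms? The reaction as drawn is `CC(=O)[C:7]#[N+:1][O-:9].C[C:5]#[C:3]C=O>>CC(=O)[c:7]1[n:1][o:9][c:5](C)[c:3]1C=O`. As drawn, from left to right, this step is a 1,3-dipolar cycloaddition of a nitrile oxide to an alkyne.

In `CC(=O)[C:7]#[N+:1][O-:9]` an acetyl group sits on C7. C7 is joined by a triple bond to N1, which carries the formal positive charge, and N1 is joined to O9, which carries the formal negative charge. In `C[C:5]#[C:3]C=O` the triple bond joins C5 and C3. A methyl group sits on C5 and a formyl group on C3, and neither alkyne carbon bears a hydrogen.

Which atoms of the two molecules meet? The labels pair the carbon end of the nitrile oxide, C7, with C3, the alkyne carbon that bears the formyl group. They pair the oxygen end, O9, with C5, the alkyne carbon that bears the methyl group. Two bonds form: C7-C3 and O9-C5.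

What shape do the reacting atoms take at the saddle point? There C7, N1, O9, C5 and C3 form a ring of five atoms.

What is new in the product? The product is `CC(=O)[c:7]1[n:1][o:9][c:5](C)[c:3]1C=O`, a neutral molecule with a five-membered ring that holds the new bonds C7-C3 and O9-C5. The former triple bonds C7-N1 and C3-C5 are now bonds of that ring. Its carbons keep their groups: acetyl on C7, formyl on C3 and methyl on C5.

Counted from the separated molecules: electronic energies, gas phase, geometries from B3LYP-D3(BJ)/def2-SVP throughout. This step's barrier reads 13.6 kcal/mol at M06-2X/def2-TZVP and 11.1 kcal/mol at ωB97M-V/def2-TZVP, a move by -2.5 kcal/mol. Of its class 111 steps are computed alike: for them that move has a median of -2.9 kcal/mol, and eight of ten lie between -3.8 kcal/mol and -1.5 kcal/mol: this step lies inside that span. In eight of ten or more of these steps the class's median, added to the barrier at M06-2X/def2-TZVP, gave the barrier at ωB97M-V/def2-TZVP to within 1.4 kcal/mol: on a next step of the class computed alike allow for that much. For this step too the sum came within the allowance: 10.7 kcal/mol, 0.4 kcal/mol from its barrier at ωB97M-V/def2-TZVP; without the median added the miss is 2.5 kcal/mol; this step is one of the 111 steps counted.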